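Believe only what is drawn, to begin with: `CC(C)O/[C:5](=[C:4](\C)[O:3][C:1](C)=O)[C:9](C(F)(F)F)=[O:7]>>CC(C)O/[C:5]([C:4](C)=[O:3])=[C:9](\C(F)(F)F)[O:7][C:1](C)=O`. Which groups sit on or next to the reacting atoms? C1 is the carbonyl carbon of an acetyl group, and in the reactant it is bonded to O3. O3 sits on C4, which also carries a methyl group and is double-bonded to C5. C5 carries an isopropoxy group and is joined to C9. C9 carries a trifluoromethyl group and the carbonyl oxygen O7.

As drawn, O7-C1 forms and O3-C1 breaks. C4-O3 and C9-C5 each rise to a double bond, while C5-C4 and O7-C9 each drop to a single bond.

The step drawn here, read from left to right, is a 1,5-shift of an acyl group between the two oxygens of an enol ester of a 1,3-dicarbonyl compound.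

From the structures one would expect O7 to be a reluctant nucleophile, its lone pairs drained by the adjacent trifluoromethyl group. The forecaster reasoned that O3 should be a good leaving group, and that C1 should be only moderately electrophilic. The forecaster expected O7 to bond to C1 first and O3 to let go only afterwards. It reasoned that the path would run in two stages around a single transition state. The forecaster concluded that a weak nucleophile, a moderate electrophile and a good leaving group should place the transition state in the centre. The forecaster reasoned that a shift of this kind between neutral oxygens with no catalyst would be costly.

Each of these claims needs testing, so now to the calculation. What follows is electronic energy at B3LYP-D3(BJ)/def2-SVP in the gas phase wherever nothing else is named, with each barrier counted from the minimum at the reactant end of the path. By bond order is meant the Wiberg bond order in the IAO basis.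

Where do O7-C1 and O3-C1 stand on the way up? 25% into the stretch of the path in which the bonds change, the electronic energy at B3LYP-D3(BJ)/def2-SVP in the gas phase stands at 7.4 kcal/mol above the minimum at the reactant end of the path; O7-C1 is 2.14 Å long (bond order 0.11), O3-C1 is 1.45 Å long (0.85).

Where is the saddle point? The transition state lies at 51% of the stretch of the path in which the bonds change. The blind forecast that the transition state would be central holds: the two forming and breaking bonds have made 50% of their change in bond order at the transition state, on average: by that measure (under 40% early, over 60% late) it is central; where it lies on the way, in per cent of the stretch, is another measure.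

Do O7-C1 and O3-C1 move one after the other? O7-C1 reaches half of its change at 53% of the stretch of the path in which the bonds change, and O3-C1 reaches half of its change at 49% of that stretch. As for the sequence, the blind forecast that O7-C1 would change before O3-C1 along the path stays open: the calculation does not settle it. The forecast that the path would run in two stages does not hold: along the path the bonds change in one stage.

How high is the saddle point? The climb comes out as a barrier of 17.3 kcal/mol in electronic energy above the minimum at the reactant end of the path at ωB97M-V/def2-TZVP//B3LYP-D3(BJ)/def2-SVP in the gas phase. Beside it stands a barrier of 15.5 kcal/mol in electronic energy above the minimum at the reactant end of the path at B3LYP-D3(BJ)/def2-SVP in the gas phase. On that figure, the blind forecast of 30.0 kcal/mol for the barrier in electronic energy above the minimum at the reactant end of the path at B3LYP-D3(BJ)/def2-SVP in the gas phase lies 14.5 kcal/mol over the calculated value.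

And what of O7-C1 and O3-C1 on the far side of the saddle point? 75% into the stretch of the path in which the bonds change, the electronic energy at B3LYP-D3(BJ)/def2-SVP in the gas phase stands at 8.5 kcal/mol above the minimum at the reactant end of the path; O7-C1 is 1.47 Å long (bond order 0.82), O3-C1 is 2.12 Å long (0.13).

At 75% of that stretch the path is not yet at its end: the energy there lies 7.7 kcal/mol above the minimum at the product end of the path. The calculation gives a 0.8 kcal/mol reaction energy in electronic energy between the minima at the two ends of the path at B3LYP-D3(BJ)/def2-SVP in the gas phase.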